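Bonds to make and break in `CO[C:9]1=[C:4](C=O)[CH2:6][N:1]=[N:7][CH2:2]1>>CO[C:9]([C:4](C=O)=[CH2:6])=[CH2:2].[N:1]#[N:7]`: C6-N1 and C2-N7 break, and no new bond joins two atoms that were apart. The step drawn here, read from left to right, is a retro-Diels-Alder loss of dinitrogen from a 3,6-dihydropyridazine to a diene. Notes on the reactant: a ring of six atoms as drawn, running C9, C4, C6, N1, N7, C2 and back to C9. The ring holds two double bonds, C4-C9 and N7-N1. C6 and C2 are methylene carbons, C6 bonded to N1 and C2 bonded to N7. C9 carries the methoxy group through its oxygen, and C4 carries the formyl group through the formyl carbon; neither of these two ring carbons has a hydrogen. N1 and N7 leave as dinitrogen, and N7-N1 rises to a triple bond. C6-C4 rises to a double bond, C9-C2 rises to a double bond, and C4-C9 drops to a single bond. The other product is an open-chain diene: C6 and C2 are its methylene ends, C4 and C9 its inner carbons, and each inner carbon has one of the two oxygen-bearing groups on it. The barriers told here are electronic energies, all at B3LYP-D3(BJ)/def2-SVP; a barrier is counted from the reactant at its lowest located minimum; the geometries are those optimised in the gas phase, and a solvent model enters by single-point energies on them. For this step a barrier of 9.5 kcal/mol in the gas phase stands beside one of 12.5 kcal/mol in a conductor-like polarizable continuum model of acetonitrile: a change of +3.0 kcal/mol. Among the steps counted for the class, 345 in all, the same change of medium shifts the barrier by +1.9 kcal/mol in the median, and by +0.8 kcal/mol to +2.3 kcal/mol in eight of ten; this step is one of the counted; it lies above that span. For a further step that belongs to this class, the estimate of the barrier in the conductor-like model of acetonitrile is the value in the gas phase plus 1.9 kcal/mol; that estimate has a margin of 1.1 kcal/mol, the farthest that the span runs from its median; no error of a continuum model is in that margin, only the spread of the shift; the margin of this class is larger than half of its median shift (1.1 kcal/mol against 1.9 kcal/mol): in eight of ten counted steps the barrier shifts the same way, by +0.8 kcal/mol at one end and +2.3 kcal/mol at the other. With this step's own numbers the rule reads 9.5 kcal/mol plus 1.9 kcal/mol, or 11.4 kcal/mol; the calculation in the conductor-like model of acetonitrile gives 12.5 kcal/mol, and that leaves 1.1 kcal/mol, inside the margin; with nothing added the gap would be 3.0 kcal/mol; the margin goes by the span's longer side, so a step past the end that lies nearer the median may still be inside it.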